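`C/[CH:1]=[CH:9]/[CH2:7][B-:8](F)(F)[N+:3](C1CC1)=[CH2:6]>>C[C@H:1]([CH2:6][N:3](C1CC1)[B:8](F)F)[CH:9]=[CH2:7]`

`COC[N+:3](=[CH2:6])[B-:8](F)(F)[CH2:7]/[CH:9]=[CH:1]/C>>COC[N:3]([CH2:6][C@H:1](C)[CH:9]=[CH2:7])[B:8](F)F`

Each of the two reactions drawn here, read from left to right, is a transfer of the allyl group from boron to the imine carbon within the adduct of an allylborane with an imine, over a ring of six, giving an aminoborane.

Both reactions share one reacting core. Each reactant is a neutral adduct whose boron, B8, holds two fluorines, an allyl chain through C7, and N3, with a formal negative charge on B8 and a formal positive charge on N3. The chain runs from C7 through C9 to C1, with a double bond between C9 and C1 and a methyl group on C1. N3 is doubly bonded to the methylene carbon C6. In each reaction C1-C6 forms and C7-B8 breaks. In the same step C1-C9 drops to a single bond, C9-C7 rises to a double bond, and N3-C6 drops to a single bond, while B8 remains attached to N3. The one change between the reactions is the third substituent on N3, directly on an atom of the reacting core: the cyclopropyl member has a three-membered carbon ring joined through one ring carbon, and the methoxymethyl member has a methylene group bearing a methoxy group. Neither group has a bond drawn as forming or breaking. In each product N3 holds that group, the difluoroboryl unit of B8, and C6; C6 is bonded to C1, which holds the methyl group, a hydrogen, and the vinyl unit of C9 and C7.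

Either member's barrier starts from the reactant at its lowest located minimum; the barriers are given at B3LYP-D3(BJ)/def2-SVP, in the gas phase, all of them; each structure is optimised at B3LYP-D3(BJ)/def2-SVP, and the harmonic frequencies are computed on it at the same level; at 1.0 kcal/mol or less a gap counts as too close to call; 298.15 K and 1 atm, ideal gas, are the conditions of the free energies. Each member's transition state is a boat; the chair paths are not compared here.

In electronic energy the calculation gives 11.8 kcal/mol for the cyclopropyl member and 9.6 kcal/mol for the methoxymethyl member: the two lie 2.2 kcal/mol apart, and the methoxymethyl member has the lower barrier.

In free energy one finds a barrier of 15.5 kcal/mol for the cyclopropyl member and of 12.0 kcal/mol for the methoxymethyl member: the two lie 3.5 kcal/mol apart, and the methoxymethyl member has the lower barrier.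

The barriers move by +3.7 kcal/mol for the cyclopropyl member and by +2.4 kcal/mol for the methoxymethyl member between electronic energy and free energy; with its sign, as the methoxymethyl member's barrier less the cyclopropyl member's, the gap reads -2.2 kcal/mol and then -3.5 kcal/mol: a move of 1.3 kcal/mol.

With 213 pairs of 158 reactions of this class counted, by size, the median move is 1.6 kcal/mol for a barrier and 0.3 kcal/mol for a gap, and eight gaps of ten move by 0.7 kcal/mol or less; taken over the 136 pairs whose gap is called in electronic energy: the same order in free energy in 123, the other order in none, too close to call in 13; this pair is among those counted.

When a further pair of the class is taken up, the gap in free energy is estimated as the gap in electronic energy, plus or minus 0.7 kcal/mol in eight cases of ten; a barrier by itself moves by 1.6 kcal/mol in the median, at least twice as far as a gap (0.3 kcal/mol); how true the harmonic treatment is lies outside these numbers.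

The gap of this pair moves by 1.3 kcal/mol, which lies beyond the 0.7 kcal/mol that covers eight cases of ten; the order of the two holds, with the methoxymethyl member the lower in electronic energy as in free energy.

How often such an estimate holds was counted on some computed cases of the class; for further cases it may hold less often.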